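How high is the barrier for losing sulfur dioxide from this ring, and which of its several numbers do I quote?

Read the drawing first: `O=[S:9]1(=O)[CH2:2][C:5](c2cc(F)cc(F)c2)=[C:4](C(F)(F)F)[CH2:6]1>>O=[S:9]=O.Fc1cc(F)cc([C:5](=[CH2:2])[C:4](C(F)(F)F)=[CH2:6])c1`. S9 carries two oxygens and is bonded to the methylene carbons C2 and C6. C2 is joined to C5, which bears the difluorophenyl group. C6 is joined to C4, which bears the trifluoromethyl group. C5 and C4 share the ring double bond. On the way to the products, C2-S9 and C6-S9 break, C2-C5 and C4-C6 rise to a double bond, and C5-C4 drops to a single bond.

The step drawn here, read from left to right, is a cheletropic loss of sulfur dioxide from a 3-sulfolene to a diene.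

The forecaster reasoned that groups on the inner carbons would sway the barrier only a little since they stood off the breaking bonds. It expected the difluorophenyl group to ease the climb slightly through conjugation with the new double bond. It expected the trifluoromethyl group to push the barrier up. The forecaster concluded that the barrier would lie near that of an unsubstituted sulfolene, perhaps slightly above it. The forecaster reasoned that two carbon-sulfur bonds and one pi bond would be traded for two pi bonds and a second strong sulfur-oxygen bond, but was mistaken about that last gain, since the sulfolene already has both sulfur-oxygen bonds. It expected that exchange to end modestly uphill, with the two neighbouring inner groups adding a small cost.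

Now to the saddle point itself. Barriers are counted from the reactant at its lowest located minimum; unless something else is named they are given in electronic energy, in the gas phase, at ωB97M-V/def2-TZVP//B3LYP-D3(BJ)/def2-SVP.

On that footing the calculation arrives at a barrier in electronic energy above the reactant at its lowest located minimum at ωB97M-V/def2-TZVP//B3LYP-D3(BJ)/def2-SVP in the gas phase that comes to 33.9 kcal/mol.

The blind forecast of 36.0 kcal/mol for the barrier in electronic energy above the reactant at its lowest located minimum at ωB97M-V/def2-TZVP//B3LYP-D3(BJ)/def2-SVP in the gas phase lies 2.1 kcal/mol over the calculated value.

That is one number of several for the same saddle point. With zero-point energy included, the step shows a barrier in electronic energy with zero-point energy above the reactant at its lowest located minimum at ωB97M-V/def2-TZVP//B3LYP-D3(BJ)/def2-SVP in the gas phase that comes to 32.0 kcal/mol. Enthalpy brings a barrier in enthalpy above the reactant at its lowest located minimum at ωB97M-V/def2-TZVP//B3LYP-D3(BJ)/def2-SVP in the gas phase that comes to 32.2 kcal/mol. Free energy with harmonic modes brings a barrier in free energy (harmonic, 1 atm) above the reactant at its lowest located minimum at ωB97M-V/def2-TZVP//B3LYP-D3(BJ)/def2-SVP in the gas phase that comes to 31.5 kcal/mol. Treating the low modes after Grimme yields a barrier in free energy (low modes after Grimme, 1 atm) above the reactant at its lowest located minimum at ωB97M-V/def2-TZVP//B3LYP-D3(BJ)/def2-SVP in the gas phase that comes to 31.7 kcal/mol.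

A standard state is the reference pressure or concentration assigned to each species when its free energy is counted. On the molar standard state the two free energies come out as a barrier in free energy (harmonic, 1 M) above the reactant at its lowest located minimum at ωB97M-V/def2-TZVP//B3LYP-D3(BJ)/def2-SVP in the gas phase that comes to 31.5 kcal/mol and a barrier in free energy (low modes after Grimme, 1 M) above the reactant at its lowest located minimum at ωB97M-V/def2-TZVP//B3LYP-D3(BJ)/def2-SVP in the gas phase that comes to 31.7 kcal/mol.

There remains the starting point of the count. The path has a minimum of its own at the reactant end, and from there the step costs a barrier in electronic energy above the minimum at the reactant end of the path at ωB97M-V/def2-TZVP//B3LYP-D3(BJ)/def2-SVP in the gas phase that comes to 34.0 kcal/mol.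

Last comes where the step leads. The path ends with a reaction energy in electronic energy between the minima at the two ends of the path at ωB97M-V/def2-TZVP//B3LYP-D3(BJ)/def2-SVP in the gas phase that comes to 12.0 kcal/mol. The geometry method shows a reaction energy in electronic energy between the minima at the two ends of the path at B3LYP-D3(BJ)/def2-SVP in the gas phase that comes to 0.2 kcal/mol. Full separation brings a reaction energy in electronic energy between the separate, relaxed molecules of the two sides at ωB97M-V/def2-TZVP//B3LYP-D3(BJ)/def2-SVP in the gas phase that comes to 15.7 kcal/mol.

The blind forecast of 8.0 kcal/mol for the reaction energy in electronic energy between the separate, relaxed molecules of the two sides at ωB97M-V/def2-TZVP//B3LYP-D3(BJ)/def2-SVP in the gas phase lies 7.7 kcal/mol under the calculated value.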